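What can be read off the drawings before any energy is known? In `C/[N+:8]([O-:3])=[CH:9]/c1ccc(Cl)cc1` the carbon C9 carries a chlorophenyl ring and a hydrogen, N8 carries a methyl group, and O3 bears the formal negative charge. In `C/[CH:6]=[CH:7]/C=O` C6 carries a methyl group and C7 carries the aldehyde group. Two bonds form, C9-C6 and O3-C7. The product `C[C@H:6]1[C@H:7](C=O)[O:3][N:8](C)[C@@H:9]1c1ccc(Cl)cc1` is a five-membered ring in which C9-N8 drops to a single bond and C6-C7 drops to a single bond. The saddle point in question is the exo one, with the aldehyde's carbonyl group s-cis to the C6-C7 double bond.

How high should the climb be? The forecaster reasoned that an aldehyde on the alkene and an aryl group on the nitrone carbon should ease the addition. It expected the methyl on C6 and the aryl on C9, neighbours in the product ring, to add something to the cost. For the reaction energy the forecaster argued that trading two pi bonds for two sigma bonds should release energy, and that the lost conjugation of both partners should take some of it back.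

A number needs its convention: barriers are counted from the separated molecules; unless something else is named they are given in electronic energy, in the gas phase, at ωB97M-V/def2-TZVP//B3LYP-D3(BJ)/def2-SVP. With that fixed, the saddle point has a barrier in electronic energy above the separated molecules at ωB97M-V/def2-TZVP//B3LYP-D3(BJ)/def2-SVP in the gas phase that comes to 17.3 kcal/mol. On the climb, then: the blind forecast of 13.0 kcal/mol for the barrier in electronic energy above the separated molecules at ωB97M-V/def2-TZVP//B3LYP-D3(BJ)/def2-SVP in the gas phase was 4.3 kcal/mol too low. The other side of the step lies at a reaction energy in electronic energy between the separate, relaxed molecules of the two sides at ωB97M-V/def2-TZVP//B3LYP-D3(BJ)/def2-SVP in the gas phase that comes to -28.8 kcal/mol. The blind forecast of -25.0 kcal/mol for the reaction energy in electronic energy between the separate, relaxed molecules of the two sides at ωB97M-V/def2-TZVP//B3LYP-D3(BJ)/def2-SVP in the gas phase was 3.8 kcal/mol too high.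

Which kind of energy is meant? Zero-point energy is the vibrational energy that a molecule keeps even in its lowest state. Adding it, going from electronic energy to electronic energy with zero-point energy at B3LYP-D3(BJ)/def2-SVP in the gas phase raises the barrier, counted from the separated molecules, by 1.3 kcal/mol. Next, going from electronic energy to enthalpy at B3LYP-D3(BJ)/def2-SVP in the gas phase moves the barrier, counted from the separated molecules, by 0.7 kcal/mol, which counts as about the same. The free energy is another matter, with a barrier in free energy (harmonic, 1 atm) above the separated molecules at ωB97M-V/def2-TZVP//B3LYP-D3(BJ)/def2-SVP in the gas phase that comes to 32.0 kcal/mol. Treating the low modes differently leaves a barrier in free energy (low modes after Grimme, 1 atm) above the separated molecules at ωB97M-V/def2-TZVP//B3LYP-D3(BJ)/def2-SVP in the gas phase that comes to 32.7 kcal/mol. Changing the standard state as well leads to a barrier in free energy (low modes after Grimme, 1 M) above the separated molecules at ωB97M-V/def2-TZVP//B3LYP-D3(BJ)/def2-SVP in the gas phase that comes to 30.8 kcal/mol.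

And which level? On the same geometries, the barrier in electronic energy above the separated molecules in the gas phase, always with the saddle point and the minima on both sides as optimised at B3LYP-D3(BJ)/def2-SVP, comes to 12.0 kcal/mol at B3LYP-D3(BJ)/def2-SVP, 18.7 kcal/mol at B3LYP-D3(BJ)/def2-TZVP, 10.4 kcal/mol at PBE0-D3(BJ)/def2-SVP, 19.5 kcal/mol at ωB97X-D/def2-TZVP and 17.3 kcal/mol at ωB97M-V/def2-TZVP. Against the geometry's own level, set against B3LYP-D3(BJ)/def2-SVP, B3LYP-D3(BJ)/def2-TZVP//B3LYP-D3(BJ)/def2-SVP raises the barrier, counted from the separated molecules, by 6.7 kcal/mol, both in electronic energy in the gas phase. Likewise, set against B3LYP-D3(BJ)/def2-SVP, PBE0-D3(BJ)/def2-SVP//B3LYP-D3(BJ)/def2-SVP lowers the barrier, counted from the separated molecules, by 1.6 kcal/mol, both in electronic energy in the gas phase. Finally, set against B3LYP-D3(BJ)/def2-SVP, ωB97X-D/def2-TZVP//B3LYP-D3(BJ)/def2-SVP raises the barrier, counted from the separated molecules, by 7.5 kcal/mol, both in electronic energy in the gas phase.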